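Which bonds have to be made and broken in `C1CC1[N+:3](=[CH2:1])[O-:4].C[N:2]=[CH2:7]>>C[N:2]1[O:4][N:3](C2CC2)[CH2:1][CH2:7]1`?

As drawn, from left to right, this step is a 1,3-dipolar cycloaddition of a nitrone to an imine. This way round is one of two ways in which these two partners could add; calculation alone does not settle which way such partners take in an experiment.

Which bonds change? Two bonds form: C1-C7 joins the two carbon ends, and O4-N2 joins the oxygen of the nitrone to the nitrogen of the imine. C1-N3 drops to a single bond, and C7-N2 drops to a single bond.

What sits at the reacting atoms? In the nitrone, the methylene end C1 is double-bonded to N3, which carries the formal positive charge and a cyclopropyl group; O4, on N3, carries the formal negative charge. In the imine, the methylene end C7 is double-bonded to N2, which bears a methyl group.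

What is drawn on the right? The product is a five-membered ring with no formal charges, its atoms in the order N2, O4, N3, C1, C7.

Barriers are told in electronic energy, at B3LYP-D3(BJ)/def2-SVP; every structure stays as optimised in the gas phase; a solvent model changes the energy alone; every barrier is taken from the separated molecules. This step's numbers are for its endo transition state, which lies above the exo one.

This step has a barrier of 20.6 kcal/mol in a conductor-like polarizable continuum model of acetonitrile and one of 19.1 kcal/mol in the SMD (solvation model based on density) continuum model of acetonitrile: the change of model shifts the barrier by -1.5 kcal/mol.

In the class as counted, 65 steps, a median shift of -1.1 kcal/mol is found, and a span of -1.7 kcal/mol to -0.6 kcal/mol for eight of ten; this step, itself not counted, lies within that span; this step carries the note above, and most steps with such a note were left out of such counts.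

Where a further step of this class comes in, the barrier in the conductor-like model of acetonitrile less 1.1 kcal/mol serves as the estimate of the one in the SMD model of acetonitrile, the margin being 0.6 kcal/mol (so far does the span reach from its median); that margin is on the change of model alone; more than half of the median shift is margin here (0.6 kcal/mol of 1.1 kcal/mol): the direction carries to a further step, the size much less so.

This step's barrier by the rule is 20.6 kcal/mol less 1.1 kcal/mol, which is 19.5 kcal/mol; the calculation in the SMD model of acetonitrile gives 19.1 kcal/mol; the gap, 0.4 kcal/mol, lies inside the margin; with nothing taken off the gap would be 1.5 kcal/mol.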